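How much of the new bond and how much of the old one stand at the saddle point of this step, and what does that saddle point cost? The step as drawn is `c1cc(/C=C/Cc2c(OC)cc(c[c:3]2[O-:7])OC)ccc1.C[CH2:2][Br:8]>>C(/C=C/c1ccccc1)c1[c:3](cc(OC)cc1OC)[O:7][CH2:2]C.[Br-:8]`. In kind, the step is an SN2 attack on an alkyl halide by an aryloxide.

Start with the labels. O7 carries the negative charge as drawn and sits on the ring carbon C3. One neighbour of C3 bears the chain with its carbon-carbon double bond and phenyl group, and the other neighbour bears hydrogen. Two methoxy groups stand elsewhere on the ring. C2 is the methylene carbon of the bromoethane, bonded to a methyl group and to Br8. Two changes are drawn: O7-C2 forms and C2-Br8 breaks.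

What must be known about these two bonds? Their lengths come first. The reactant side has a C2-Br8 distance of 1.98 Å in the path's first minimum. How stretched is that bond at the transition state, and how wide is the gap to O7? The transition state has O7-C2 measuring 2.09 Å and C2-Br8 at 2.41 Å at the transition state, and the product side has an O7-C2 length of 1.44 Å at the product end of the path.

How much bond does each length stand for? Here, charges and Wiberg bond orders are those of GFN2-xTB. The saddle point shows a bond order of 0.32 for O7-C2 at the transition state and a bond order of 0.53 for C2-Br8.

O7 is bonded to C3 on both sides of the arrow, so does that bond have a share in the event? The same structure has a bond order of 1.32 for C3-O7.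

How do the three reacting atoms stand to one another? The optimised structure shows an angle O7-C2-Br8 of 167° at the saddle point.

Which partner gives electrons? The substrate has given up charge at the saddle point, and the bromoethane has taken up charge at the saddle point.

The cost remains to be asked. Behind both energies and geometries stands a neural network potential, OrbMol v2. For that cost, the measure is gas-phase free energy (298 K and 1 atm, low modes after Grimme), from the complex of both partners, where nothing else is named. How high is the saddle point? This step has a barrier that comes to 14.3 kcal/mol. The path was followed from one starting conformer. The potential was trained to match ωB97M-V in def2-TZVPD.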